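Problem. The step is `C=[C:1]=[C:2](O)[N:7](C)[CH2:4]N>>C=[C:1](/[C:2](O)=[N:7]\C)[CH2:4]N`, in which the aminomethyl carbon C4 changes its place within one molecule. How high is the barrier, and how long are the breaking and the forming bond at the transition state? On the convention of the answer: what follows is electronic energy at B3LYP-D3/TZVP in the gas phase wherever nothing else is named, with each barrier counted from the reactant as the data set optimised it on its own. The saddle point and the energies, at B3LYP-D3/TZVP, come from the RGD1 data set, which assigned the saddle point to this reaction with a trained classifier and reports no path followed from it at a DFT level; ours, on the data set's geometries, are the bond orders and charges, at B3LYP-D3(BJ)/def2-SVP. The data set lists this step in the opposite direction: the side told here as the reactant is the one that it lists as the product, and the barrier told here is counted from the data set's own energies of the saddle point and of that side.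

Solution. The reactant `C=[C:1]=[C:2](O)[N:7](C)[CH2:4]N` is an allene. Its central carbon is C1, and one of its terminal carbons, C2, bears a hydroxyl group and the nitrogen N7. N7 carries a methyl group and the methylene carbon C4, which in turn holds an amino group. In the product `C=[C:1]([CH2:4]N)/[C:2](O)=[N:7]\C`, C4 with its amino group is attached to C1, and N7 keeps only its methyl group and C2. Setting the two drawings side by side gives the list of changes. C4-N7 breaks and C4-C1 forms. C2-C1 drops to a single bond, and C2-N7 rises to a double bond. The terminal methylene group of the allene remains doubly bonded to C1 on both sides, and the hydroxyl group stays on C2.

Which atoms take part in the transition state? C4 is bonded to N7 in the reactant and to C1 in the product, and C2 links these two atoms on both sides, so the reacting atoms C1, C2, N7 and C4 form a ring of four atoms. The step is thus a shift of a carbon group from one end of a three-atom unit to the other.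

How long are the two bonds to C4 at the saddle point? The calculation gives C4-N7 at 2.50 Å and C4-C1 at 2.63 Å at the transition state.

How much bonding remains at these distances? On the terms used here: bond orders are Wiberg bond orders in the IAO basis and charges are IAO charges, at B3LYP-D3(BJ)/def2-SVP on the data set's geometries. The calculation finds a bond order of 0.18 for C4-N7 at the transition state and a bond order of 0.27 for C4-C1. Which of the two has come further in its own change? At the transition state, C4-N7 is further along than C4-C1: C4-N7 has made 82% of its change in bond order at the transition state, whereas C4-C1 has made 26% of its change in bond order.

What has happened to the three-atom unit that C4 spans? The calculation gives a bond order of 1.20 for C2-C1 and a bond order of 1.59 for C2-N7. Where does the charge sit on the three atoms between which the group shifts? The calculation assigns a charge of -0.05 e on C4, a charge of -0.31 e on C1 and a charge of -0.39 e on N7.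

How high is the barrier for a saddle point of this kind? The calculation gives a 54.7 kcal/mol barrier in electronic energy at B3LYP-D3/TZVP in the gas phase (above the reactant as the data set optimised it on its own). How do the two sides compare in energy? The calculation gives a reaction energy of -29.2 kcal/mol in electronic energy at B3LYP-D3/TZVP in the gas phase (between the molecules of the two sides, each as the data set optimised it on its own). For the way back it gives a reverse barrier of 83.8 kcal/mol in electronic energy at B3LYP-D3/TZVP in the gas phase (above the product as the data set optimised it on its own).

In short: a barrier of 54.7 kcal/mol in electronic energy at B3LYP-D3/TZVP in the gas phase (above the reactant as the data set optimised it on its own); C4-N7 at 2.50 Å and C4-C1 at 2.63 Å at the transition state.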